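On seeing the structures, the forecaster thought of a ring to be closed. The reaction as drawn is `CO/[CH:3]=[CH:7]/[CH:1]=[CH2:5].C[C:8](C=O)=[CH2:6]>>CO[C@H:3]1[CH:7]=[CH:1][CH2:5][C@@:8](C)(C=O)[CH2:6]1`. As drawn, from left to right, this step is a Diels-Alder reaction. Partner A is `[CH2:5]=[CH:1]/[CH:7]=[CH:3]/OC`, which bears C1, C3, C5 and C7, and partner B is `[CH2:6]=[C:8](C)C=O`, which bears C6 and C8.

In partner A, C3 carries the methoxy group, and the chain runs C3, C7, C1, C5. In partner B, C8 carries a methyl group and the formyl group, and C6 is the methylene end of its double bond. Two bonds form, C5-C8 and C3-C6, and a ring of six atoms closes. C1-C7 rises to a double bond, while C5-C1, C7-C3 and C8-C6 each drop to a single bond.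

Which pairing of ends would suit these groups? The forecaster reasoned that the methoxy group would concentrate electron density at C5 and that the formyl group would make C6 the most electrophilic carbon of partner B. The forecaster concluded that the favoured pairing would join C5 to C6. The drawn bonds would join C3 to C6 and C5 to C8 and would place the two groups in a one-three relationship. The forecaster judged this the less favoured regiochemistry.

How long should the two new bonds be at the transition state? The forecaster expected C3-C6 to be the shorter one, since it would join the methoxy carbon to the methylene end. The forecaster expected C5-C8 to stay long, since that bond would form to a carbon becoming quaternary and carrying the methyl and formyl groups.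

What would the transition state look like? With one bond so long and partner A only moderately distorted, it should lie on the early side.

And how high should the barrier be? The forecaster argued that the less favoured regiochemistry would put it well above the best path for this pair. It should still stay well below that of an unactivated diene, and the methyl group on C8 should add to it.

Now the saddle point itself. The calculation locates it with a single imaginary frequency of 475i cm-1. At the methylene end the optimised structure has C3-C6 at 2.08 Å at the transition state. The forecast of 2.15 Å for C3-C6 turned out 0.07 Å too long, which counts as a hit. At the carbon carrying the methyl and formyl groups, the geometry shows C5-C8 at 2.36 Å. The forecast of 2.50 Å for C5-C8 turned out 0.14 Å too long, which counts as a hit.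

By bond order is meant the Wiberg bond order in the IAO basis, by charge the IAO charge, at B3LYP-D3(BJ)/def2-SVP. How far have the bonds come at this point? The bond order of C3-C6 at the transition state, 0.45, is larger than that of C5-C8, 0.28. Along the carbon chain of partner A the calculation assigns a bond order of 1.42 for C1-C7 at the transition state, a bond order of 1.50 for C5-C1 and a bond order of 1.33 for C7-C3. The double bond of partner B stands at a bond order of 1.39 for C8-C6. For the forming bonds themselves, C5-C8 has made 29% of its change in bond order, and C3-C6 has made 46% of its change in bond order. C3-C6 is further along than C5-C8 at the transition state. Then the motion at the saddle point. C5-C8 makes up 40% of the stretching of the two forming bonds in the imaginary mode, and C3-C6 makes up 60% of the stretching of the two forming bonds in the imaginary mode. The two forming bonds have made 37% of their change in bond order on average at the transition state. The blind forecast that the transition state would be early holds: the transition state is early.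

Which orbital pair stands closest across the two partners? Partner A has the HOMO of partner A at -5.8 eV at B3LYP-D3(BJ)/def2-SVP, and partner B has the LUMO of partner B at -1.9 eV at B3LYP-D3(BJ)/def2-SVP. The gap from the HOMO of partner A to the LUMO of partner B at B3LYP-D3(BJ)/def2-SVP, 3.9 eV, is smaller than the gap from the HOMO of partner B to the LUMO of partner A at B3LYP-D3(BJ)/def2-SVP, 6.6 eV.

What does the climb cost? Unless something else is named, an energy here is an electronic energy at ωB97M-V/def2-TZVP on geometries from B3LYP-D3(BJ)/def2-SVP in the gas phase and a barrier is counted from the separated molecules. The opening split is into distortion and interaction. The 22.0 kcal/mol of electronic energy to distort partner A, the 14.5 kcal/mol of electronic energy to distort partner B and the electronic interaction energy of -21.4 kcal/mol between them add up to the barrier of 15.1 kcal/mol in electronic energy above the separated molecules at B3LYP-D3(BJ)/def2-SVP in the gas phase.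

A continuum medium comes next. Going from the gas phase to the SMD (solvation model based on density) continuum model of acetonitrile at B3LYP-D3(BJ)/def2-SVP, in electronic energy, moves the barrier, counted from the separated molecules, by 0.2 kcal/mol: the two values count as about the same. For the other solvent, going from the gas phase to the SMD (solvation model based on density) continuum model of toluene at B3LYP-D3(BJ)/def2-SVP, in electronic energy, moves the barrier, counted from the separated molecules, by 0.1 kcal/mol: the two values count as about the same.

The product closes the ring with C5-C8 at 1.54 Å at the product end of the path and C3-C6 at 1.56 Å. Between the two ends of the step, the calculation arrives at a reaction energy that comes to -39.0 kcal/mol between the separate, relaxed molecules of the two sides, in electronic energy at ωB97M-V/def2-TZVP//B3LYP-D3(BJ)/def2-SVP in the gas phase.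

Last comes the height of the barrier itself. Level after level on the same structures (the saddle point and the minima on both sides, from B3LYP-D3(BJ)/def2-SVP), the barrier in electronic energy above the separated molecules in the gas phase reads 15.1 kcal/mol at B3LYP-D3(BJ)/def2-SVP, 14.8 kcal/mol at B3LYP-D3(BJ)/6-31G(d), 16.1 kcal/mol at PBE0-D3(BJ)/def2-TZVP, 20.8 kcal/mol at ωB97X-D/6-311+G(d,p) and 21.5 kcal/mol at ωB97M-V/def2-TZVP. The blind forecast of 19.5 kcal/mol for the barrier in electronic energy above the separated molecules at ωB97M-V/def2-TZVP//B3LYP-D3(BJ)/def2-SVP in the gas phase turned out 2.0 kcal/mol too low, which counts as a hit.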